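`C[C@H:9]1[C:3](=[O:7])[CH2:6][CH:5]=[C:1]1C(F)(F)F>>C/[CH:9]=[C:1](/C(F)(F)F)[CH:5]=[CH2:6].[C-:3]#[O+:7]`

`C[C@@H:9]1[C:3](=[O:7])[CH2:6][CH:5]=[C:1]1c1ccc(Cl)cc1>>C/[CH:9]=[C:1](/c1ccc(Cl)cc1)[CH:5]=[CH2:6].[C-:3]#[O+:7]`

Each of the two reactions drawn here, read from left to right, is a cheletropic loss of carbon monoxide from a cyclic ketone to a diene.

The single change between the two structures is the group on C1: trifluoromethyl in the trifluoromethyl member, a 4-chlorophenyl ring in the 4-chlorophenyl member. Each reactant is a five-membered cyclic ketone with one carbon-carbon double bond in the ring and a methyl group beside the carbonyl carbon. Now the atoms, going round the ring. C3 carries O7 as the carbonyl and is bonded to C9 and C6. C9 bears the methyl group and a hydrogen, C6 is a methylene, C5 and C1 share the ring double bond, and C1 is bonded to C9. Two bonds break in both reactions: C9-C3 and C6-C3, the two ring bonds of the carbonyl carbon. No bond forms between atoms that were apart. The double bonds are redrawn: C9-C1 rises to a double bond, C5-C6 rises to a double bond, C1-C5 drops to a single bond, and C3-O7 rises to a triple bond. C3 leaves with O7 as carbon monoxide. The other product is the open-chain diene, with C9, C1, C5 and C6 in a row, the methyl group on C9 and the varied group still on C1. As for where that group sits, C1 is an end of neither breaking bond. It is directly bonded to C9, an end of the breaking bond C9-C3, and it stands in both C9-C1 and C1-C5, whose drawn orders change.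

A gap is called only where it is larger than 1.0 kcal/mol; all barriers here are electronic energies in the gas phase; the zero of both barriers is the reactant at its lowest located minimum; the geometries come from B3LYP-D3(BJ)/def2-SVP for both levels. For the trifluoromethyl member the barrier at M06-2X/def2-TZVP is 56.1 kcal/mol, for the 4-chlorophenyl member it is 57.3 kcal/mol; the gap is 1.2 kcal/mol, and the lower barrier is the trifluoromethyl member's. At ωB97M-V/def2-TZVP, the trifluoromethyl member has a barrier of 58.5 kcal/mol and the 4-chlorophenyl member one of 59.5 kcal/mol; with 1.0 kcal/mol between the two, the barriers are too close to call. Between M06-2X/def2-TZVP and ωB97M-V/def2-TZVP the two barriers move by +2.4 kcal/mol (the trifluoromethyl member) and +2.2 kcal/mol (the 4-chlorophenyl member); taken as the 4-chlorophenyl member's barrier less the trifluoromethyl member's, the gap is +1.2 kcal/mol at M06-2X/def2-TZVP and +1.0 kcal/mol at ωB97M-V/def2-TZVP, a move of 0.2 kcal/mol. Among 320 counted pairs that 264 reactions of the class form, a single barrier moves by a median of 2.4 kcal/mol, the gap of a pair by a median of 0.2 kcal/mol, signs left aside; eight of ten gaps stay within 0.4 kcal/mol; among the 144 pairs with a called gap at M06-2X/def2-TZVP the order is the same at ωB97M-V/def2-TZVP for 123, the other way round for none and too close to call for 21; this pair is one of those counted. As for a further pair of this class, take the gap at M06-2X/def2-TZVP as the estimate of the gap at ωB97M-V/def2-TZVP, usually to within 0.4 kcal/mol; the barriers themselves move at least twice as far: 2.4 kcal/mol in the median against 0.2 kcal/mol; the 0.4 kcal/mol comes from the spread of the gaps' moves and says nothing of the error of either level. With 0.2 kcal/mol, the move of this pair's gap lies within the allowance of 0.4 kcal/mol; the order of the two is called at M06-2X/def2-TZVP and too close to call at ωB97M-V/def2-TZVP.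

How often such an estimate holds was counted on some computed cases of the class; for further cases it may hold less often.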